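Note to self: how far can the median barrier of a class stand in for one of its members? I want to work this through on one case, starting from the drawings and bringing in the numbers only where a question calls for them.

The reactant is `C=[CH:8][N:9]1[C:1](=C)[NH:6]1`. It has a three-membered ring made of C1, N6 and N9. C1 carries a methylene group outside the ring, N6 carries a hydrogen, and N9 carries a vinyl group through C8. The product is `C=[CH:8][N@H+:6]1[C:1](=C)[N-:9]1`. The ring atoms are the same three, but the vinyl group now hangs on N6, which keeps its hydrogen and is drawn with a positive formal charge, while N9 has nothing outside the ring and is drawn with a negative one. So the vinyl carbon moves from one ring nitrogen to its neighbour: N6-C8 forms and N9-C8 breaks. The ring stays closed and the hydrogen stays where it is.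

Now the energies, and the convention comes with them: what follows is electronic energy at ωB97M-V/def2-TZVP on geometries from B3LYP-D3(BJ)/def2-SVP in the gas phase wherever nothing else is named, with each barrier counted from the minimum at the reactant end of the path. How high does C8 have to go to cross between the two nitrogens? For the crossing the calculation gives a barrier of 65.3 kcal/mol in electronic energy above the minimum at the reactant end of the path at ωB97M-V/def2-TZVP//B3LYP-D3(BJ)/def2-SVP in the gas phase. And where does the charge-separated product end up relative to the neutral reactant? The two ends are joined by a reaction energy of 16.7 kcal/mol in electronic energy between the minima at the two ends of the path at ωB97M-V/def2-TZVP//B3LYP-D3(BJ)/def2-SVP in the gas phase.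

What could I have said about this barrier with only related reactions in hand? For that I need to know what counts as related.

What makes these reactions one class: N6-C8 forms, N9-C8 breaks, and N9-C1 changes its bond order; one reactant molecule; the RGD1 data set, computed anew at B3LYP-D3(BJ)/def2-SVP. Nothing else is shared by rule. The numbers of the class are counted over 38 of the reactions of this class from the RGD1 data set that we have computed anew, each with a path of our own that joins its two ends.

The anchor is a median barrier of the class of 57.8 kcal/mol in electronic energy above the minimum at the reactant end of the path. How wide is the spread around it? At one end stands a 10th-percentile barrier of the class of 24.8 kcal/mol. At the other end stands a 90th-percentile barrier of the class of 72.7 kcal/mol.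

How did the card do for my reaction? In the event, the class card's estimate of 57.2 kcal/mol for the barrier in electronic energy above the minimum at the reactant end of the path at ωB97M-V/def2-TZVP//B3LYP-D3(BJ)/def2-SVP in the gas phase, made without this reaction, came out 8.1 kcal/mol too low. What is the card's record over its own set? The count yields a mean absolute error of 16.0 kcal/mol for the card's own estimate of the barrier in electronic energy (the median of the other members), each member left out in turn.

Lengths to finish. Where do the two changing bonds sit at the saddle points of the class? The spread for the new bond runs between a 10th-percentile N6-C8 length of 1.57 Å at the transition states of the class and a 90th-percentile N6-C8 length of 2.02 Å. For the bond that goes, the upper mark is a 90th-percentile N9-C8 length of 2.02 Å. For my own case and the new bond, the class card's estimate of 1.73 Å for N6-C8 at the transition state, made without this reaction, came out 0.05 Å too long. For the other bond, the class card's estimate of 1.75 Å for N9-C8 at the transition state, made without this reaction, came out 0.02 Å too long. As for where on the path this happens, the saddle point is central. The optimised saddle point itself has lengths of 1.68 Å for N6-C8 and 1.73 Å for N9-C8 at the transition state.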